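`C[C@H]1C[C@@H:8]2[CH:6]=[N:3][C@@:5]1(C)[N:4]=[N:9]2>>C[C@H]1C[CH:8]=[CH:6][N:3]=[C:5]1C.[N:9]#[N:4]`

`CNC(=O)[C@@H]1C[C@H:8]2[CH:6]=[N:3][C@:5]1(C)[N:4]=[N:9]2>>CNC(=O)[C@@H]1C[CH:8]=[CH:6][N:3]=[C:5]1C.[N:9]#[N:4]`

As drawn, from left to right, either reaction is a retro-Diels-Alder loss of dinitrogen from the bridged adduct of an azine and an alkene or allene.

The methyl member and the methylcarbamoyl member share one cage. Each starts as a single bridged molecule with C5 and C8 as its bridgeheads, and three two-atom bridges run between them. One bridge is N4 and N9, double-bonded to each other. A second is N3 and C6, also double-bonded, with N3 on C5 and C6 on C8. The third is a saturated bridge of two unlabelled carbons. C5 carries a methyl group in both members, and C8 carries a hydrogen.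

In both reactions C5-N4 breaks and N9-C8 breaks. N4-N9 rises to a triple bond. In the remaining ring, C5-N3 rises to a double bond, C8-C6 rises to a double bond and C6-N3 drops to a single bond.

The one change sits in the saturated bridge, on the unlabelled carbon bonded directly to C5. The methyl member has a methyl group there; the methylcarbamoyl member has a methylcarbamoyl group, attached through its carbonyl carbon. That group therefore stands next to C5, on a carbon that is itself not a reacting atom, and a ring methylene separates that carbon from C8.

Each reaction gives dinitrogen and a ring of six atoms with one nitrogen in it, which keeps the changed group.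

The zero of both barriers is the reactant at its lowest located minimum; all barriers here are electronic energies in the gas phase; the energies at both levels rest on the geometries optimised at B3LYP-D3(BJ)/def2-SVP; at 1.0 kcal/mol or less a gap counts as too close to call.

At B3LYP-D3(BJ)/def2-SVP, the methyl member has a barrier of 7.1 kcal/mol and the methylcarbamoyl member one of 8.4 kcal/mol: the methyl member has the lower barrier, by 1.3 kcal/mol.

The barriers at B3LYP-D3(BJ)/def2-TZVP are 5.9 kcal/mol for the methyl member and 7.1 kcal/mol for the methylcarbamoyl member; between the two lies a gap of 1.2 kcal/mol, the methyl member being the lower.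

With the change of level the methyl member's barrier moves by -1.2 kcal/mol and the methylcarbamoyl member's by -1.3 kcal/mol; with its sign, as the methylcarbamoyl member's barrier less the methyl member's, the gap reads +1.3 kcal/mol and then +1.2 kcal/mol: a move of 0.1 kcal/mol.

Taking the counted pairs of the class together, 416 pairs of 385 reactions, the median size of a barrier's move is 1.3 kcal/mol, that of a gap's move 0.1 kcal/mol; 0.3 kcal/mol or less is the move of eight gaps in ten; where the gap is called at B3LYP-D3(BJ)/def2-SVP, in 71 pairs, the order holds at B3LYP-D3(BJ)/def2-TZVP in 55, turns in none and is too close to call in 16; this pair is among those counted.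

Should a further pair of this class come up, the estimate of the gap at B3LYP-D3(BJ)/def2-TZVP is the gap at B3LYP-D3(BJ)/def2-SVP, to within 0.3 kcal/mol in eight cases of ten; the barriers themselves move at least twice as far: 1.3 kcal/mol in the median against 0.1 kcal/mol; what is counted is what the change of level does to a pair's gap, not the error of either level.

Worked on this pair: a move of 0.1 kcal/mol, within the allowance of 0.3 kcal/mol; the methyl member has the lower barrier at B3LYP-D3(BJ)/def2-SVP and at B3LYP-D3(BJ)/def2-TZVP alike: the order holds.

How often such an estimate holds was counted on some computed cases of the class; for further cases it may hold less often.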